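Student: In this ring closure, which has come furthest at the transition state: the new bond from the vinyl end carbon to one ring alkene carbon, or the new bond from the carbonyl oxygen to the other?

Tutor: Here is the reaction as drawn: `FC(F)(F)[C:2]([CH:1]=[CH2:7])=[O:5].C1C[CH:3]=[CH:8]1>>FC(F)(F)[C:2]1=[CH:1][CH2:7][C@@H:8]2CC[C@@H:3]2[O:5]1`. An enone bearing a trifluoromethyl group on its carbonyl carbon meets the alkene of a four-membered carbon ring. C7-C8 forms and O5-C3 forms, closing a six-membered ring that holds one oxygen and is joined to the four-membered ring. Partner A is `[CH2:7]=[CH:1][C:2](=[O:5])C(F)(F)F`, which bears C1, C2, O5 and C7, and partner B is `[CH:3]1=[CH:8]CC1`, which bears C3 and C8. For the two new bonds, keep in mind that where the path begins, the two partners lie side by side in one complex.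

The Wiberg bond orders (IAO basis, at B3LYP-D3(BJ)/def2-SVP) of the bonds that change, each at the reactant end of the path, at the transition state and at the product end: C7-C8 0.01, 0.45, 1.00; O5-C3 0.01, 0.23, 0.93; C1-C2 1.05, 1.31, 1.78; C7-C1 1.87, 1.43, 1.03; C2-O5 1.84, 1.55, 1.05; C8-C3 1.89, 1.46, 0.97.

Your question about the two new bonds is settled in the calculation: of the bonds that form or break, C7-C8, which forms, has come furthest at the transition state, 44% of its change in bond order, and O5-C3, which forms, least, 24%. C7 is the methylene end of the vinyl group, and C8 is the ring alkene carbon it meets; O5 is the carbonyl oxygen. The transition state has a single imaginary frequency of 465i cm-1; of the stretching of the two forming bonds in that mode C7-C8 makes up the largest share, 80%. Both the enone and the ring alkene must bend away from their resting shapes, and to reach its shape at the transition state partner A needs 14.8 kcal/mol of electronic energy and partner B 9.1 kcal/mol at B3LYP-D3(BJ)/def2-SVP in the gas phase: the larger part of the distortion is partner A's. Against that cost, the computed structure shows an electronic interaction energy of -15.4 kcal/mol between the two distorted partners at the transition state at B3LYP-D3(BJ)/def2-SVP in the gas phase.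

Again reactant end, transition state, product end of the path: the labelled atoms' IAO charges, at B3LYP-D3(BJ)/def2-SVP, in e: C7 -0.19, -0.19, -0.24; C1 -0.20, -0.23, -0.20; C2 0.32, 0.24, 0.13; O5 -0.37, -0.43, -0.34; C8 -0.15, -0.14, -0.12; C3 -0.13, -0.02, 0.09.

C3 is the ring alkene carbon that the carbonyl oxygen approaches, with C8 as its alkene neighbour, and on the way to the transition state C3 has become more positive by 0.11 e: the largest such shift among the labelled atoms. Added up over the changing bonds that end at one atom, the Wiberg orders at the reactant end of the path, at the transition state and at the product end come to: C3 (O5-C3 and C8-C3): 1.90, 1.69, 1.90, lowest at the transition state.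

For the closure of C7-C8 and O5-C3 in the endo arrangement, with the reacting atoms in a ring of six, the calculation gives a barrier of 15.3 kcal/mol in electronic energy above the separated molecules at ωB97M-V/def2-TZVP//B3LYP-D3(BJ)/def2-SVP in the gas phase.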